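Which bonds are made and broken in the step `C[Se@:5](=[O:3])[CH2:2][CH:8]1CCCC1>>C[Se:5][OH:3].C1CC[C:8](=[CH2:2])C1`, and which molecules stand on its two sides?

As drawn, from left to right, this step is a selenoxide syn elimination.

H8-O3 forms, H8-C8 breaks and C2-Se5 breaks. C8-C2 rises to a double bond, and Se5-O3 drops to a single bond. At the transition state the reacting atoms H8, O3, Se5, C2 and C8 form a ring of five atoms.

The left side holds one molecule, `C[Se@:5](=[O:3])[CH2:2][CH:8]1CCCC1`, a selenoxide in which Se5 is drawn as a stereocentre and carries a methyl group beside O3 and C2. C2 is a methylene carbon outside the ring. C8 is a ring carbon of a carbocycle of five atoms, and H8 is its one hydrogen.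

The right side holds two molecules. The first, `C[Se:5][OH:3]`, is methaneselenenic acid, with a hydroxyl group made of O3 and H8 on Se5, which has no stereo mark here. The second, `[CH2:2]=[C:8]1CCCC1`, is methylenecyclopentane, with C2 as its methylene end.

For both reaction energies the reactant side's energy is taken off the product side's: a difference between the separate, relaxed molecules of the two sides; in this class one molecule becomes two; energies, geometries and harmonic frequencies alike come from B3LYP-D3(BJ)/def2-SVP, gas phase; each species counts as an ideal gas at 1 atm, 298.15 K. The correction of this step is -14.4 kcal/mol: its reaction energy is 0.0 kcal/mol in electronic energy and -14.4 kcal/mol in free energy. By itself the entropy term is -12.2 kcal/mol: each of the two products has translation and rotation of its own, where the one reactant had a single share; beside the entropy term stands -2.2 kcal/mol of zero-point energy and thermal enthalpy. Over all 8,144 computed steps in which one molecule becomes two, whatever their class, none larger than 24 non-hydrogen atoms, -15.1 kcal/mol is the median correction, and from -17.1 kcal/mol to -13.3 kcal/mol lie four in five; where no class is known, take 15.1 kcal/mol off the electronic reaction energy and keep a margin of 2.0 kcal/mol. The margin is too narrow for some kinds of splitting, though, which take off about 18 kcal/mol. The 106 steps counted for this class have their median correction at -15.1 kcal/mol, and four in five of the corrections lie between -16.4 kcal/mol and -14.1 kcal/mol; the step told here stands inside that range. To estimate the reaction energy in free energy of a further step of this class, take 15.1 kcal/mol off its electronic reaction energy and allow 1.3 kcal/mol, that range's farthest reach from its median; it is the correction's spread that the margin measures: how accurate the reaction energy is at this level is another matter. This step by the coarser rule: -15.1 kcal/mol, against -14.4 kcal/mol from the calculation, a gap of 0.7 kcal/mol, inside that rule's margin of 2.0 kcal/mol. With the class's median instead, 0.0 kcal/mol less 15.1 kcal/mol makes -15.1 kcal/mol, 0.7 kcal/mol away from the computed -14.4 kcal/mol, inside the class's margin of 1.3 kcal/mol; of the two rules neither lands nearer.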